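Which bonds change in the step `[N-:9]=[N+:7]=[O:8].C[C:2](C1OCCO1)=[CH2:4]>>C[C@@:2]1(C2OCCO2)[O:8][N:7]=[N:9][CH2:4]1`, and what barrier does the calculation give for it? O8-C2 and N9-C4 are the two new bonds that have to be made; C2-C4 drops to a single bond, and O8-N7 drops to a single bond. The step drawn here, read from left to right, is a 1,3-dipolar cycloaddition of nitrous oxide to an alkene. Nitrous oxide is drawn as the chain N9, N7, O8, with the formal negative charge on the terminal N9, the formal positive charge on the central N7, and O8 double-bonded to N7. In the alkene, C4 is a methylene end with two hydrogens. C2 carries a methyl group and a saturated five-membered ring with two oxygens, attached through the ring carbon that stands between those oxygens. The product holds a new five-membered ring of C2, O8, N7, N9 and C4, and the formal charges on N7 and N9 are gone. C2 now bears four different groups: O8, C4, the methyl group and the ring with two oxygens. It is a stereocentre, drawn as one enantiomer. Geometries from B3LYP-D3(BJ)/def2-SVP; on them electronic energies in the gas phase, barriers from the separated molecules. This step's barrier reads 21.8 kcal/mol at B3LYP-D3(BJ)/def2-SVP and 25.3 kcal/mol at B3LYP-D3(BJ)/def2-TZVP, a move by +3.5 kcal/mol. In its class 284 steps are computed alike, median move +3.4 kcal/mol; eight of ten of those steps lie between +3.0 kcal/mol and +4.0 kcal/mol: this step lies inside that span. The class's median added to the barrier at B3LYP-D3(BJ)/def2-SVP estimates the barrier at B3LYP-D3(BJ)/def2-TZVP for a next step computed alike, 0.6 kcal/mol being the allowance: eight of ten or more of the counted steps lay inside. Left as it stands, this step's 21.8 kcal/mol at B3LYP-D3(BJ)/def2-SVP lies 3.5 kcal/mol from its barrier at B3LYP-D3(BJ)/def2-TZVP; counting the median in, the sum is 25.2 kcal/mol, the distance 0.1 kcal/mol: within the allowance. This step belongs to the 284 steps counted.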